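Bonds to make and break, read off `C/[N+:7]([O-:3])=[CH:2]/C1CC1.COC(=O)[C:4]#[C:1]C(F)(F)F>>COC(=O)[C:4]1=[C:1](C(F)(F)F)[C@@H:2](C2CC2)[N:7](C)[O:3]1`: C2-C1 and O3-C4 are the two to make, and no atom pair loses its bond altogether as drawn.

The step drawn here, read from left to right, is a 1,3-dipolar cycloaddition of a nitrone to an alkyne.

The nitrone on the left carries a positive formal charge on N7 and a negative one on O3. A methyl group sits on N7. C2, double-bonded to N7, bears one hydrogen and a cyclopropyl group. The alkyne has C4 and C1 as its triply bonded carbons, and its two ends differ: C4 bears a methyl ester group, attached through the carbonyl carbon, and C1 bears a trifluoromethyl group.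

The drawing pairs these ends in one particular way. The new C2-C1 bond joins the cyclopropyl-bearing carbon to the trifluoromethyl-bearing carbon, and the new O3-C4 bond joins the nitrone oxygen to the ester-bearing carbon. C2-N7 drops to a single bond. C1-C4 is drawn triple on the left and double on the right.

The right side is one molecule, a five-membered ring running O3, N7, C2, C1, C4, with C1-C4 as its one ring double bond. Both formal charges are gone from the drawing: N7 is a neutral nitrogen with three single bonds, to the methyl group, C2 and O3, and O3 is a neutral ring oxygen between N7 and C4. C2 now has four different neighbours, namely hydrogen, the cyclopropyl group, N7 and C1, and the product is drawn with one configuration at this stereocentre.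

Each reaction energy is taken between the separate, relaxed molecules of the two sides; both levels are run on one set of geometries, from B3LYP-D3(BJ)/def2-SVP; the comparison is of electronic energies in the gas phase.

The reaction energy of this step is -57.3 kcal/mol at B3LYP-D3(BJ)/def2-SVP, -47.1 kcal/mol at B3LYP-D3(BJ)/def2-TZVP: the reaction energy shifts by +10.2 kcal/mol.

Among the 416 steps counted for this class, the shift has its median at +7.6 kcal/mol; +6.4 kcal/mol to +8.9 kcal/mol holds eight of ten; among those counted, this step lies over that span.

As to a further step of the class, its reaction energy at B3LYP-D3(BJ)/def2-SVP plus 7.6 kcal/mol stands for the one at B3LYP-D3(BJ)/def2-TZVP, give or take 1.3 kcal/mol, as far as that span reaches from the median; what the margin covers is the shift's spread among the counted steps, not the error of either level.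

Worked on this step, -57.3 kcal/mol plus 7.6 kcal/mol makes -49.7 kcal/mol; the calculation at B3LYP-D3(BJ)/def2-TZVP has -47.1 kcal/mol; the difference, 2.6 kcal/mol, is outside the margin. For steps much like this one the more reliable ωB97M-V/def2-TZVP puts the reaction energy about 9 kcal/mol lower than B3LYP-D3(BJ)/def2-TZVP does, which would make it about -56 kcal/mol for this step.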